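The reactant `C[C:4]1(C)[C:5](=O)[O:6][C@H:8]1C1CCC1` holds two four-membered rings, a lactone and a cyclobutyl ring, and the lactone is the one that reacts. Within it, C4 carries two methyl groups, and C8 carries one hydrogen and the cyclobutyl ring. C5 is the carbonyl carbon, and O6 links C5 to C8. The transformation under discussion is `C[C:4]1(C)[C:5](=O)[O:6][C@H:8]1C1CCC1>>C[C:4](C)=[CH:8]C1CCC1.O=[C:5]=[O:6]`. The step drawn here, read from left to right, is a loss of carbon dioxide from a beta-lactone ([2+2] cycloreversion to an alkene). Read from the drawn structures, C4-C5 breaks and C8-O6 breaks, while C4-C8 rises to a double bond and O6-C5 rises to a double bond. The alkene keeps the two methyl groups on C4 and the cyclobutyl ring on C8, and C5 leaves with O6 and the carbonyl oxygen as carbon dioxide.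

Two questions arise for this single saddle point. How high does it stand above the reactant, and what becomes of that number when the geometries stay as they are and only the method of the energy evaluation changes? The discussion here concerns that one variation and claims nothing beyond it.

For the energies that now enter, the level is ωB97M-V/def2-TZVP//B3LYP-D3(BJ)/def2-SVP in the gas phase and the energies are given in electronic energy, unless something else is named; a barrier is counted from the reactant at its lowest located minimum. On this basis, the step has a barrier of 40.4 kcal/mol in electronic energy above the reactant at its lowest located minimum at ωB97M-V/def2-TZVP//B3LYP-D3(BJ)/def2-SVP in the gas phase.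

What, then, do the other evaluations of the same structures give? The barrier in electronic energy above the reactant at its lowest located minimum in the gas phase, always with the saddle point and the minima on both sides as optimised at B3LYP-D3(BJ)/def2-SVP, comes to 35.5 kcal/mol at B3LYP-D3(BJ)/def2-SVP, 39.7 kcal/mol at ωB97X-D/6-311+G(d,p), 40.4 kcal/mol at ωB97X-D/def2-TZVP and 40.4 kcal/mol at ωB97M-V/def2-TZVP. The comparison can also be written as a shift from the method that supplied the geometries. Taking one of the two cases, in electronic energy in the gas phase, the change from B3LYP-D3(BJ)/def2-SVP to ωB97X-D/6-311+G(d,p)//B3LYP-D3(BJ)/def2-SVP raises the barrier, counted from the reactant at its lowest located minimum, by 4.3 kcal/mol. In the other case, in electronic energy in the gas phase, the change from B3LYP-D3(BJ)/def2-SVP to ωB97X-D/def2-TZVP//B3LYP-D3(BJ)/def2-SVP raises the barrier, counted from the reactant at its lowest located minimum, by 4.9 kcal/mol.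

Where does the step lead? It ends at the separate products `CC(C)=CC1CCC1` and `O=C=O`. The step has a reaction energy of -10.5 kcal/mol in electronic energy between the minima at the two ends of the path at ωB97M-V/def2-TZVP//B3LYP-D3(BJ)/def2-SVP in the gas phase. It also has a reaction energy of -13.7 kcal/mol in electronic energy between the minima at the two ends of the path at B3LYP-D3(BJ)/def2-SVP in the gas phase.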